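`Clc1ccccc1[C:9](=[CH2:4])[N-:1][N+:6]#[C:3]c1ccccc1>>Clc1ccccc1[C:9]1=[N:1][N:6]=[C:3](c2ccccc2)[CH2:4]1`

`FC(F)[C:9](=[CH2:4])[N-:1][N+:6]#[C:3]c1ccccc1>>FC(F)[C:9]1=[N:1][N:6]=[C:3](c2ccccc2)[CH2:4]1`

Taken from left to right as drawn, the one reaction is a 1,5-electrocyclisation of an N-vinyl nitrile imine and so is the other.

Both reactions have the same chain of labelled atoms, C4, C9, N1, N6 and C3, and in both a phenyl group stands on C3. On the left-hand side of each stands an open-chain molecule in which the methylene carbon C4 is doubly bonded to C9, C9 is singly bonded to N1, N1 is singly bonded to N6, and N6 is triply bonded to C3. N1 carries a formal negative charge and N6 a formal positive charge. On the right-hand side of each stands a ring compound with no formal charges. The ring has five members, three of them carbon and two nitrogen. The right-hand side has one bond that the left-hand side lacks, C3-C4, and this new bond closes the ring. C9-C4, a double bond on the left-hand side, is a single bond on the right-hand side. N1-C9, a single bond on the left-hand side, is a double bond on the right-hand side. C3-N6, a triple bond on the left-hand side, is a double bond on the right-hand side. The one group that is changed stands on C9, itself an atom whose bonds change, on both sides of each reaction: a 2-chlorophenyl group in the 2-chlorophenyl member and a difluoromethyl group in the difluoromethyl member. In the 2-chlorophenyl member the chlorine is on the phenyl ring carbon next to the one attached to C9. In the difluoromethyl member both fluorines are on the carbon attached to C9.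

A difference of 1.0 kcal/mol or less is too close to call; above that, the lower reaction energy is the more negative or less positive one; the structures of reactants and products were optimised once, in the gas phase, and both media use them; neither the kind of energy nor the level changes: each number is an electronic reaction energy at B3LYP-D3(BJ)/def2-SVP; both reaction energies are defined alike: the difference between the reactant and the product, each at its lowest located minimum, with the left-hand side subtracted. The 2-chlorophenyl member has a reaction energy of -44.4 kcal/mol in the gas phase, the difluoromethyl member one of -38.7 kcal/mol; the difference comes to 5.7 kcal/mol, and the lower value belongs to the 2-chlorophenyl member. Taken in a conductor-like polarizable continuum model of acetonitrile, the reaction energy is -46.4 kcal/mol in the 2-chlorophenyl member's case and -41.7 kcal/mol in the difluoromethyl member's; the 2-chlorophenyl member's reaction energy is the lower of the two, by 4.7 kcal/mol. Subtracting the 2-chlorophenyl member's reaction energy from the difluoromethyl member's gives the energy of a formal exchange: the difluoromethyl member's reaction forwards, the 2-chlorophenyl member's backwards. Putting the conductor-like model of acetonitrile in place of the gas phase shifts the 2-chlorophenyl member's reaction energy by -2.0 kcal/mol and the difluoromethyl member's by -3.0 kcal/mol; the difference reads +5.7 kcal/mol in the gas phase and +4.7 kcal/mol in the conductor-like model of acetonitrile and so changes by 1.0 kcal/mol. For this class the count runs over 86 pairs, which draw on 59 reactions: by size, reaction energies shift by 3.5 kcal/mol in the median and differences change by 0.5 kcal/mol; eight in ten differences change by no more than 1.0 kcal/mol; a lower member can be named in the gas phase in 54 pairs: in the conductor-like model of acetonitrile the same member is lower in 44, the other in none, and the call is too close in 10; this pair was itself counted. For a pair of the class that was not counted, carry the difference in the gas phase over unchanged; eight times out of ten the difference in the conductor-like model of acetonitrile lies within 1.0 kcal/mol of that; in 44 of the 54 ranked pairs the lower member stays the same; for a single reaction energy the median shift is 3.5 kcal/mol, two times the difference's 0.5 kcal/mol or more; the counts compare one setting with the other and give no verdict on the continuum model. The rule, applied to this pair, misses by 1.0 kcal/mol, within the 1.0 kcal/mol allowed; in the gas phase as in the conductor-like model of acetonitrile, the lower reaction energy belongs to the 2-chlorophenyl member.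

How often such an estimate holds was counted on some computed cases of the class; for further cases it may hold less often.

With the geometries unchanged, a better level, ωB97M-V/def2-TZVP, gives gas-phase reaction energies of -53.6 kcal/mol for the 2-chlorophenyl member and -50.5 kcal/mol for the difluoromethyl member.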